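The bonds to be made in `CC(=O)/[CH:4]=[N+:8](/C)[O-:6].O=C1OC[CH:1]=[CH:5]1>>CC(=O)[C@H:4]1[N:8](C)[O:6][C@@H:1]2COC(=O)[C@H:5]12` are C4-C5 and O6-C1. The step drawn here, read from left to right, is a 1,3-dipolar cycloaddition of a nitrone to an alkene. The nitrone presents a chain of three reacting atoms, C4, N8 and O6. C4 bears one hydrogen and an acetyl group, N8 bears a methyl group and the formal positive charge, and O6 bears the formal negative charge. The alkene partner is a five-membered lactone whose ring double bond joins C5 and C1, each bearing one hydrogen. C5 is bonded to the lactone carbonyl carbon, and C1 is bonded to the ring methylene group, which is attached to the ring oxygen. The new bond C4-C5 joins the acetyl-bearing carbon to the carbon beside the lactone carbonyl group, and the new bond O6-C1 places the nitrone oxygen on the carbon beside the ring methylene group. No bond breaks outright: C4-N8 drops to a single bond, and C5-C1 drops to a single bond. In the neutral product, C4, N8, O6, C1 and C5 make up a new five-membered ring, fused to the lactone along C5-C1, and C4, C1 and C5 are drawn as stereocentres. At the saddle point the reacting atoms form a ring of five atoms, in an endo arrangement, with a carbonyl group s-trans to the reacting double bond beside it. Barriers are heights above the separated molecules; one level serves throughout, B3LYP-D3(BJ)/def2-SVP, and the energies are electronic; a solvent model enters by single points alone, on the geometries optimised in the gas phase. For this step a barrier of 7.0 kcal/mol in the gas phase stands beside one of 10.8 kcal/mol in a conductor-like polarizable continuum model of acetonitrile: the change of medium shifts the barrier by +3.8 kcal/mol. Among the steps counted for the class, 489 in all, eight of ten shifts lie from +1.6 kcal/mol to +4.4 kcal/mol, around a median of +3.0 kcal/mol; this step is one of the counted; it lies within that span. As for a further step of this class, the barrier in the conductor-like model of acetonitrile is estimated as the one in the gas phase plus 3.0 kcal/mol; the margin on that is 1.4 kcal/mol, the span's greatest distance from the median; such a margin leaves the continuum model's own error aside. Carried out on this step, the rule gives 7.0 kcal/mol plus 3.0 kcal/mol, that is 10.0 kcal/mol; the barrier computed in the conductor-like model of acetonitrile is 10.8 kcal/mol, a distance of 0.8 kcal/mol, inside the margin; the barrier in the gas phase, left as it is, lies 3.8 kcal/mol from the value computed in the conductor-like model of acetonitrile.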